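Let us start with what the drawing shows. The diene `[CH2:4]=[CH:1][C:7](=[CH2:5])OC` carries a methoxy group on C7, an inner carbon, and C7 is joined to C1 and to the methylene end C5. C1 is joined to the other methylene end, C4. The partner `[CH2:9]=[CH:6][N+](=O)[O-]` has its nitro group on C6, next to the methylene carbon C9. C4-C6 forms and C5-C9 forms, so a six-membered ring closes, giving `CO[C:7]1=[CH:1][CH2:4][C@@H:6]([N+](=O)[O-])[CH2:9][CH2:5]1`. C1-C7 rises to a double bond. C4-C1, C7-C5 and C6-C9 each drop to a single bond. At the saddle point the reacting atoms make a ring of six atoms, in the exo shape.

What would one say with the structures alone? The forecaster reasoned that the methoxy group makes the diene a good donor and that the nitro group makes the alkene a strong acceptor. It reasoned that the small orbital gap should bring the climb below that of an unactivated pair. For the reaction energy, the forecaster argued that two pi bonds are traded for two sigma bonds, and it thought that the conjugation lost at the nitro group would be largely made up by the enol ether of the product.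

Now we need a convention: what follows is electronic energy at ωB97M-V/def2-TZVP on geometries from B3LYP-D3(BJ)/def2-SVP in the gas phase wherever nothing else is named, with each barrier counted from the separated molecules. For this saddle point the calculation finds a 15.6 kcal/mol barrier in electronic energy above the separated molecules at ωB97M-V/def2-TZVP//B3LYP-D3(BJ)/def2-SVP in the gas phase. On that number, the blind forecast of 10.5 kcal/mol for the barrier in electronic energy above the separated molecules at ωB97M-V/def2-TZVP//B3LYP-D3(BJ)/def2-SVP in the gas phase came out 5.1 kcal/mol too low. Across the whole step we get a reaction energy of -51.5 kcal/mol in electronic energy between the separate, relaxed molecules of the two sides at ωB97M-V/def2-TZVP//B3LYP-D3(BJ)/def2-SVP in the gas phase. The blind forecast of -39.0 kcal/mol for the reaction energy in electronic energy between the separate, relaxed molecules of the two sides at ωB97M-V/def2-TZVP//B3LYP-D3(BJ)/def2-SVP in the gas phase came out 12.5 kcal/mol too high.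

Next we move the zero. The two partners can form a complex, and from there we have a 17.8 kcal/mol barrier in electronic energy above the complex of the two partners at ωB97M-V/def2-TZVP//B3LYP-D3(BJ)/def2-SVP in the gas phase. At the geometry's own level, counted from the complex of the two partners the barrier in electronic energy at B3LYP-D3(BJ)/def2-SVP in the gas phase is 3.7 kcal/mol higher than counted from the separated molecules. Keep basis-set superposition in mind: with a double-zeta basis, partners that sit close use each other's basis functions, so the complex and the saddle point both come out a few kcal/mol too low relative to the separated molecules.

Finally we change the level on the same geometries: keeping the structures of the saddle point and of the minima on both sides as B3LYP-D3(BJ)/def2-SVP gave them, the barrier in electronic energy above the separated molecules in the gas phase is 7.7 kcal/mol at B3LYP-D3(BJ)/def2-SVP, 8.1 kcal/mol at PBE0-D3(BJ)/def2-TZVP, 14.9 kcal/mol at ωB97X-D/def2-TZVP and 15.6 kcal/mol at ωB97M-V/def2-TZVP. For one of the shifts, set against B3LYP-D3(BJ)/def2-SVP, PBE0-D3(BJ)/def2-TZVP//B3LYP-D3(BJ)/def2-SVP moves the barrier, counted from the separated molecules, by 0.5 kcal/mol, which counts as about the same, both in electronic energy in the gas phase. For the other, set against B3LYP-D3(BJ)/def2-SVP, ωB97X-D/def2-TZVP//B3LYP-D3(BJ)/def2-SVP raises the barrier, counted from the separated molecules, by 7.3 kcal/mol, both in electronic energy in the gas phase.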